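`C[C@H](C1CC1)[c:1]1[n:8][s:5][c:9](=O)[o:4]1`

A: Look at what hangs on the ring. C1 carries a tertiary carbon, and that carbon bears a methyl group, a cyclopropyl group and one hydrogen. C9 carries an exocyclic oxygen as a carbonyl group, and its other two neighbours are S5 and O4. The reaction as drawn is `C[C@H](C1CC1)[c:1]1[n:8][s:5][c:9](=O)[o:4]1>>C[C@H](C1CC1)[C:1]#[N+:8][S-:5].O=[C:9]=[O:4]`.

B: How many atoms does the ring hold, and which are they?

A: Five: one oxygen, one sulfur, one nitrogen and two carbons, with a double bond drawn between C1 and N8.

B: Which ring bonds are gone on the product side?

A: Two of them: C1-O4 breaks and S5-C9 breaks. The ring divides into two fragments.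

B: What does each fragment keep?

A: C9 leaves with O4 and the carbonyl oxygen, and these three atoms make carbon dioxide. C1, N8 and S5 stay joined as a chain on the tertiary carbon.

B: And the bonds that remain, as drawn?

A: C9-O4 rises to a double bond, and C1-N8 rises to a triple bond. The nitrogen-sulfur bond is drawn single on both sides.

B: Formal charges?

A: The ring has none as drawn. In the chain N8 bears a plus charge and S5 a minus charge, and carbon dioxide has none.

B: Does the stereocentre take part?

A: The tertiary carbon keeps its methyl group, its cyclopropyl group and its hydrogen, and its bond to C1 stays single. None of its bonds changes in this step.

B: So C1 goes from three neighbours to two, and S5 from two neighbours to one?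

A: Yes, and C9 goes from three to two as well. N8 has two neighbours on both sides.

A: Each number in a solvent rests on single points at the gas-phase geometries, in electronic energy at B3LYP-D3(BJ)/def2-SVP, and is set against the gas phase; the barrier is counted from the minimum at the reactant end of the path; up to 0.5 kcal/mol counts as about the same.

B: The calculation gives the loss of carbon dioxide from the ring a barrier of 32.5 kcal/mol in the gas phase.

A: The conductor-like model lowers the barrier by 2.0 kcal/mol in acetonitrile and lowers it by 1.0 kcal/mol in toluene.

B: SMD lowers the barrier by 2.2 kcal/mol in acetonitrile and lowers it by 1.1 kcal/mol in toluene.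

A: For each solvent the two continuum models, the conductor-like one and SMD, give barriers within 0.5 kcal/mol of each other.

B: Charges are IAO charges.

A: The labelled atoms are the ring atoms C1, N8, S5, C9 and O4 as drawn, and at them C1-O4 and S5-C9 break, C9-O4 rises to a double bond and C1-N8 rises to a triple bond.

B: At the transition state the labelled atoms bear 0.18 e less charge, signs aside, than at the reactant end of the path.

A: In every 100 steps computed alike whose labelled atoms bear over 0.10 e less charge, signs aside, at the transition state, acetonitrile in the conductor-like model lowers the barrier in 31, raises it in 33 and leaves it about the same in 36: this step belongs to the 31 with the lower barrier; in SMD acetonitrile lowers this step's barrier.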